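`[H]/N=[CH:7]/[C:3](C)(C)[C:4](=O)[O:9]C`

Which bonds among C3, C4, C7 and O9 have to be made and broken in this step: `[H]/N=[CH:7]/[C:3](C)(C)[C:4](=O)[O:9]C>>C[C:3](C)=[C:4]=O.[H]/N=[CH:7]/[O:9]C`? Sorted by what happens to the bonds, this step stands with steps that start from one molecule, from two public data sets, recomputed alike, in which likewise a carbon-oxygen bond forms, a carbon-carbon bond breaks, a carbon-oxygen bond breaks and a carbon-carbon single bond becomes a double bond. The class takes in which changing bonds share an atom and leaves out all else in a structure; in size the members go up to 10 non-hydrogen atoms.

Start with the reactant, `[H]/N=[CH:7]/[C:3](C)(C)[C:4](=O)[O:9]C`. What is it? It is one molecule, a methyl ester. Its carbonyl carbon C4 carries the carbonyl oxygen, the methoxy oxygen O9 and C3. And what sits on C3? You count four carbon neighbours: two methyl groups, C4 and C7. C7 is an imine carbon, with one hydrogen and a double bond to a nitrogen, and that nitrogen carries a hydrogen of its own. O9 carries its methyl group.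

Now read the change off the labels. C7-O9 forms, C4-O9 breaks and C3-C7 breaks, and C3-C4 rises to a double bond. What do the reacting atoms make at the saddle point? They make a ring of four atoms: C3, C4, O9 and C7. What comes out? You get two molecules. One is the ketene `C[C:3](C)=[C:4]=O`, in which C3 now bears its two methyl groups and a double bond to C4. The other is the imidate `[H]/N=[CH:7]/[O:9]C`, in which C7 now bears the methoxy oxygen O9.

Counted from the minimum at the reactant end of the path: electronic energies, gas phase, geometries from B3LYP-D3(BJ)/def2-SVP throughout. This step's barrier is 79.4 kcal/mol at B3LYP-D3(BJ)/def2-SVP and 83.5 kcal/mol at ωB97M-V/def2-TZVP: it moves by +4.1 kcal/mol. In its class, 343 steps computed alike, the same change comes to +3.6 kcal/mol in the median and to between +0.9 kcal/mol and +6.6 kcal/mol in eight of ten: this step lies inside that span. Add the class's median to a barrier at B3LYP-D3(BJ)/def2-SVP: in eight of ten or more of these steps the sum lay within 3.0 kcal/mol of the barrier at ωB97M-V/def2-TZVP; on a next step of the class allow for as much. For this step the sum of 79.4 kcal/mol and the median is 83.0 kcal/mol; the barrier at ωB97M-V/def2-TZVP is 83.5 kcal/mol, 0.5 kcal/mol away, within the allowance; without the median the distance is 4.1 kcal/mol. This step belongs to the 343 steps counted.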